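I start with the bonds, and I want the whole drawing in front of me: `COc1ccc([C:5]2=[C:4](C)[CH2:2][C:8](=[O:6])[CH2:1]2)cc1>>COc1ccc([C:5]([C:4](C)=[CH2:2])=[CH2:1])cc1.[C-:8]#[O+:6]`. C2-C8 breaks. C1-C8 breaks. Those are the two bonds that are lost, and both of them touch C8. I look for a bond that forms between atoms not yet joined, and I find none. Every other change sits between atoms that stay bonded. C2-C4 rises to a double bond. C5-C1 rises to a double bond. C4-C5 drops to a single bond. C8-O6 goes from a double bond to the triple bond of carbon monoxide.

Now the ring. The ketone holds a ring of five atoms, with one carbon-carbon double bond in it and a carbonyl group opposite that bond. Of the five ring atoms, four stay in the carbon chain of the diene and the fifth leaves with the oxygen. Next I place the substituents. C5 carries the methoxyphenyl group. C4 carries a methyl group. C1 and C2 are the two ring methylene groups, and each stands between C8 and one end of the ring double bond. In the product, C1 and C2 are methylene ends. The two double bonds of the product are C5-C1 and C2-C4, joined through C4-C5. The methoxyphenyl ring and the methyl group appear unchanged on both sides of the arrow.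

The step drawn here, read from left to right, is a cheletropic loss of carbon monoxide from a cyclic ketone to a diene.

I have four things to settle. Where on the path does the transition state lie? Do the two carbon-carbon bonds go together or one after the other? How many stages does the path have? How high is the top?

I fix my terms before any number. Energies are given in electronic energy at B3LYP-D3(BJ)/def2-SVP in the gas phase, unless something else is named, and a barrier is counted from the minimum at the reactant end of the path. Also, bond orders are Wiberg bond orders in the IAO basis.

I take the two bonds to C8 on the climb, and I watch their lengths and orders. 27% into the stretch of the path in which the bonds change, the electronic energy at B3LYP-D3(BJ)/def2-SVP in the gas phase stands at 42.1 kcal/mol above the minimum at the reactant end of the path; C2-C8 is 1.88 Å long (bond order 0.72), C1-C8 is 1.77 Å long (0.79).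

Where, then, is the top of the path? The transition state lies at 52% of the stretch of the path in which the bonds change. Judged by how far the bond changes have come, the transition state is central.

Now I set the two breaking bonds side by side. C2-C8 is half changed at 45% of the stretch of the path in which the bonds change, and C1-C8 is half changed at 48% of that stretch. C2-C8 and C1-C8 are about equally far along at the transition state.

What about stages? The path runs in one stage.

Now the height. The calculation gives this step a barrier of 56.5 kcal/mol in electronic energy above the minimum at the reactant end of the path at B3LYP-D3(BJ)/def2-SVP in the gas phase, with a barrier of 58.1 kcal/mol in electronic energy above the minimum at the reactant end of the path at ωB97M-V/def2-TZVP//B3LYP-D3(BJ)/def2-SVP in the gas phase beside it.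

At the transition state I look at the two bonds to C8 once more. 52% into the stretch of the path in which the bonds change, the electronic energy at B3LYP-D3(BJ)/def2-SVP in the gas phase stands at 56.5 kcal/mol above the minimum at the reactant end of the path; C2-C8 is 2.15 Å long (bond order 0.39), C1-C8 is 2.07 Å long (0.43). At 52% of that stretch the path is not yet at its end: the energy there lies 25.9 kcal/mol above the minimum at the product end of the path. The step carries a reaction energy of 30.6 kcal/mol in electronic energy between the minima at the two ends of the path at B3LYP-D3(BJ)/def2-SVP in the gas phase. This step's reaction energy is better taken from ωB97M-V/def2-TZVP, which on the same geometries gives +25.5 kcal/mol.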